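`OCC[C@@H]1[O:4][CH2:1]1`

How does this small oxygen ring lose two hydrogens from one carbon, and what barrier stands in the way?

H1a-H1b, C1-H1a, C1-H1b and C1-O4 are the bonds to make, break or change, and the reaction as drawn holds all four: `OCC[C@@H]1[O:4][CH2:1]1>>[H][H].OCC[C@@H]1[O+:4]=[C-:1]1`

In this step a hydrogen-hydrogen bond forms, two carbon-hydrogen bonds break and a carbon-oxygen single bond becomes a double bond; the steps of its class, steps that start from one molecule, taken from two public data sets and computed anew, all share this pattern of bonds between the same elements. For the class it counts which bonds change and which of them share an atom, nothing else in the molecule; no member has more than 8 non-hydrogen atoms.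

The reactant is one molecule, a three-membered ring of C1, O4 and a second carbon, and that second carbon bears a two-carbon chain ending in a hydroxyl group. C1 is the methylene end of the ring, bonded to O4 and carrying H1a and H1b. O4 bears nothing beyond its two ring bonds and has no formal charge. C1-H1a breaks, C1-H1b breaks and H1a-H1b forms, which gives one molecule of hydrogen as one of the two products. In the other product C1 bears no hydrogen and carries a formal negative charge, O4 carries a formal positive charge, and C1-O4 rises to a double bond. At the saddle point three of the four named atoms form a ring, and the fourth lies outside it.

Both barriers count from the minimum at the reactant end of the path, at B3LYP-D3(BJ)/def2-SVP in the gas phase, with geometries and harmonic frequencies of that level; in this class one molecule passes through the saddle point. Vibrations keep half a quantum each even at absolute zero: the zero-point energy; its change on the way to the saddle point goes into the barrier. This step's barrier: 92.8 kcal/mol in electronic energy, 86.3 kcal/mol with zero-point energy; the correction is -6.5 kcal/mol. Over 64 counted steps of the class: a median correction of -6.6 kcal/mol, -7.0 kcal/mol to -6.3 kcal/mol for four in five; this step's correction lies inside that range. An estimate for a further step of the class: its electronic barrier with 6.6 kcal/mol taken off, give or take 0.4 kcal/mol; at least four counted steps in five bear that out. What the median correction gives here, 86.2 kcal/mol, misses the computed 86.3 kcal/mol by 0.1 kcal/mol: inside the margin.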